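At the reactant end of the path, before any bond has started to change, the two partners are still separate molecules: the nitrile oxide `[O-][N+]#CBr` and the alkene `C=C(SC)C(=O)OC`. The reaction as drawn is `Br[C:4]#[N+:3][O-:6].COC(=O)[C:2](SC)=[CH2:8]>>COC(=O)[C@:2]1(SC)[C:4](Br)=[N:3][O:6][CH2:8]1`. As drawn, from left to right, this step is a 1,3-dipolar cycloaddition of a nitrile oxide to an alkene.

In the nitrile oxide, a chain runs from the bromine atom through C4 and N3 to O6. C4 carries the bromine atom and is joined to N3 by a triple bond. N3 bears a formal positive charge, and O6, the terminal atom of the chain, bears a formal negative charge. In the alkene, the double bond joins C2 and C8. C8 is a methylene end with two hydrogens and no other group. C2 carries two groups: a methylsulfanyl group, bonded through its sulfur atom, and a methyl ester group, bonded through its carbonyl carbon.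

Two bonds form between the partners, and the drawing shows which atom meets which. C4-C2 forms between the bromine-bearing carbon and the alkene carbon with the two groups. O6-C8 forms between the terminal oxygen and the methylene end. In the same step, C2-C8 drops to a single bond, and the triple bond C4-N3 becomes a double bond. O6-N3 is drawn as a single bond on both sides of the arrow, and the product shows no formal charges on N3 and O6.

The product `COC(=O)[C@@:2]1(SC)[CH2:8][O:6][N:3]=[C:4]1Br` is a five-membered ring that runs from C2 to C4, on through N3, O6 and C8, and back to C2. C4 keeps its bromine atom and stands next to C2 in the ring. C2 keeps both of its groups and is now bonded to four atoms other than hydrogen: C4, C8, the sulfur atom and the carbonyl carbon. It is the one stereocentre of the drawn product. C8 keeps its two hydrogens and is now bonded to O6. N3 and O6 carry no group outside the ring. At the saddle point, the reacting atoms C2, C4, N3, O6 and C8 form a ring of five atoms.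

Counted from the complex of the two partners, the energies are electronic, at B3LYP-D3(BJ)/def2-SVP in the gas phase; how far a bond has come is measured by the share made of its change in Wiberg bond order from end to end of the path. This step's barrier is 14.6 kcal/mol and its reaction energy -37.6 kcal/mol. At the saddle point C4-C2 measures 2.29 Å (bond order 0.24) and O6-C8 measures 2.20 Å (bond order 0.27). The 1,461 steps of its class, computed alike, have a median of 26% for how far the two forming bonds have come at the saddle point, and eight of ten lie between 21% and 31%; here it is 27% on the mean: this step lies inside that span. Halved at the median of their reaction energies, -34.6 kcal/mol, these steps show a median of 24% at the saddle points of the more downhill half and of 29% in the other half: in this class the bonds have come less far at the saddle points of the more downhill steps; this step is of the more downhill half. Three classes, computed alike and ordered by their median reaction energies, each with that median and, behind it, the median of how far the bonds have come at its saddle points: this step's class, 1,461 steps: -34.6 kcal/mol, 26%; a transfer of two hydrogens from formic acid to an imine, drawn as one step, 37 steps: -17.3 kcal/mol, 50%; a 1,5-electrocyclisation of a vinyldiazo compound to a 3H-pyrazole, 58 steps: -2.4 kcal/mol, 41%. For steps of this kind the more reliable ωB97M-V/def2-TZVP puts the reaction energy about 10 kcal/mol lower than B3LYP-D3(BJ)/def2-SVP does, which would make it about -48 kcal/mol for this step. At ωB97M-V/def2-TZVP the median reaction energy for this step's class would be about -45 kcal/mol in place of -34.6 kcal/mol. At ωB97M-V/def2-TZVP the median reaction energy for the 1,5-electrocyclisation of a vinyldiazo compound to a 3H-pyrazole would be about -9 kcal/mol in place of -2.4 kcal/mol.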